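`N#C[C:4]#[N+:2][O-:9].N#C/[CH:6]=[CH:7]/C(F)(F)F`

A cyano group sits directly on C4 of the nitrile oxide `N#C[C:4]#[N+:2][O-:9]`, and C4 carries nothing else beyond its triple bond to N2. N2 is bonded in turn to O9, the terminal atom of the chain, and the formal charges as drawn lie on these two atoms: plus on N2, minus on O9. In the alkene `N#C/[CH:6]=[CH:7]/C(F)(F)F`, each carbon of the double bond holds one hydrogen and one further group: C6 bears a cyano group and C7 a trifluoromethyl group. The whole change is written `N#C[C:4]#[N+:2][O-:9].N#C/[CH:6]=[CH:7]/C(F)(F)F>>N#C[C:4]1=[N:2][O:9][C@@H:6](C#N)[C@@H:7]1C(F)(F)F`. As drawn, from left to right, this step is a 1,3-dipolar cycloaddition of a nitrile oxide to an alkene.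

The chain C4, N2, O9 reacts at its two ends, and the partners at those ends are the two alkene carbons. Two bonds form. C4-C7 joins the nitrile oxide carbon to the carbon bearing the trifluoromethyl group, and O9-C6 joins the oxygen to the carbon bearing the cyano group. C7-C6 drops to a single bond. C4-N2, a triple bond in the nitrile oxide, is drawn as a double bond in the product, and the formal charges on N2 and O9 are gone. At the saddle point the reacting atoms form a ring of five atoms. Two molecules have become one in the product, whose new feature is a neutral five-membered ring closed through the two new bonds. C6 and C7 are drawn there as stereocentres, each with its hydrogen and its group, and C4 keeps its cyano group.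

Gas phase, electronic energies, barriers from the separated molecules; the geometries come from B3LYP-D3(BJ)/def2-SVP. 10.5 kcal/mol at B3LYP-D3(BJ)/def2-SVP, 14.4 kcal/mol at ωB97M-V/def2-TZVP: this step's barrier moves by +3.9 kcal/mol between the two. Over 1,453 steps of the class, computed alike, that change has a median of +4.9 kcal/mol; its middle eight tenths run from +3.8 kcal/mol to +5.7 kcal/mol: this step lies inside that span. The barrier at B3LYP-D3(BJ)/def2-SVP with the class's median added came within 1.1 kcal/mol of the barrier at ωB97M-V/def2-TZVP in eight of ten or more of these steps: allow for as much on a next step of the class. Held against this step: the sum, 15.4 kcal/mol, lies 1.0 kcal/mol from the barrier at ωB97M-V/def2-TZVP, 14.4 kcal/mol: inside the allowance.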